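Here is the step: `c1ccc(CCCCC[C:6](c2nc3ccccc3[nH]2)=[O:3])cc1.[RuH2:4]<-1<-2(<-[C-]#[O+])<-[P](C)(C)CC[NH:5]1CC[P]2(C)C>>c1ccc(CCCCC[C@H:6](c2nc3ccccc3[nH]2)[O-:3])cc1.[RuH+:4]<-1<-2(<-[C-]#[O+])<-[P](C)(CC[NH:5]2CC[P]1(C)C)C`. As the drawing has it, C6-H4 forms while Ru4-H4 breaks. What happens here is the shift of a hydride from a pincer complex of ruthenium to a carbonyl group, as far as the ion pair. What sits on the metal? At the start Ru4 holds carbon monoxide and an amine pincer with two dimethylphosphino arms. Besides H4, a second hydride sits on Ru4, and H5 sits on N5. A neural network potential named OrbMol v2 yielded energies and coordinates. C6 is the ketone carbon, held between a benzimidazole ring and a chain ending in a phenyl group. The two drawn molecules make up a single complex at the start.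

The forecaster had the drawing, the kind of step, the method and a note on the starting form, but no number. The forecaster saw two hydrides on Ru4 pushing hard on each other, and it judged H4 strongly hydridic, with two electron-rich phosphino arms and an amine donor present and only the single carbon monoxide pulling density back. It reasoned that the Ru4-H4 bond was weak and ready to leave. It judged the ketone a good acceptor too, its electron-poor benzimidazole ring lowering the acceptor orbital and helping carry charge. It expected O3 to take hydrogen bonds from H5 and from the ring's own nitrogen-bound hydrogen, both growing stronger as O3 gained negative charge. The forecaster saw the main penalty in charge separation, a cation and an alkoxide arising from a neutral complex with nothing around them, and it reasoned that tight contact within the pair, with a vacant metal site for O3, offset most of that cost. It therefore expected a slightly uphill step with a low barrier. Finally it judged the saddle point to lie near the middle, perhaps a little early in bond terms.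

What did the calculation find for the moving hydrogen? C6-H4 is 1.67 Å at the saddle point. The guess for C6-H4 at the transition state, 1.63 Å, proved 0.04 Å too short. Ru4-H4 comes to 1.77 Å in the transition state. The guess for Ru4-H4 in the transition state, 1.86 Å, came out 0.09 Å too long. What does O3 do meanwhile? At the transition state O3···H5 reads 1.77 Å, and at the saddle point N5-H5 reads 1.03 Å. O3-C6 is 1.26 Å at the saddle, and Ru4-N5 stands at 2.18 Å in the transition structure. The angle Ru4-H4-C6 is 148° at the saddle point, and the angle N5-H5-O3 is 165° at the saddle point.

And after the step? At the end H5 is still on N5 and holds O3, and the two ions lie together as a pair. At the end H4 still bridges to Ru4, although the drawing gives no bond. The other steps of the cycle were not calculated. Bond lengths at the start and the end are left out, as too few were checked. OrbMol v2 imitates ωB97M-V/def2-TZVPD; a small network taught at that level on similar steps corrected the electronic energies. Electronic energies contain no zero-point energy, and a hydrogen moves in this step. Numbers mean gas-phase electronic energy, counted from the starting minimum. This step carries a barrier that comes to 4.0 kcal/mol. Just one starting arrangement and conformer of the partners was followed. The guess of 9.0 kcal/mol for the barrier ended up 5.0 kcal/mol too high. Counted from the start, the final form is 4.1 kcal/mol lower. The guess of 5.0 kcal/mol for end minus start lay 9.1 kcal/mol too high.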